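The reactant `CN(C)[C:9]([O:6][C@H:1](OC(F)(F)F)[CH:4]=[CH2:7])=[CH2:2]` can be read as two unsaturated arms joined through one oxygen. On one side of O6 stands C9, which carries a dimethylamino group and a double bond to the terminal methylene carbon C2. On the other side stands C1, a stereocentre that bears a trifluoromethoxy group and the vinyl unit made of C4 and C7. The product `CN(C)[C:9](=[O:6])[CH2:2][CH2:7]/[CH:4]=[CH:1]\OC(F)(F)F` is a dimethylamide in which a chain of two methylene groups leads to an alkene that still carries the trifluoromethoxy group. Comparing the two drawings fixes the changes. C2-C7 forms and O6-C1 breaks. C9-O6 rises to a double bond, as does C1-C4, while C2-C9 drops to a single bond, and so does C4-C7. At the transition state the reacting atoms form a ring of six atoms with a chair shape.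

What would one expect from these drawings alone? The forecaster reasoned that the dimethylamino group on C9 would push electron density toward C2 and support the developing carbonyl, and that this should bring the barrier down relative to an allyl vinyl ether lacking such a group. It thought that the trifluoromethoxy group on C1 would weaken O6-C1 by polarisation. The forecaster concluded that the breaking of O6-C1 would run before the closing of C2-C7, with C2 expected to close onto an allyl fragment of cationic character. The forecaster judged that the transition state would be central. It expected a single transition state and a path in one stage.

Two conventions are needed to follow the path. For the energies, what follows is electronic energy at B3LYP-D3(BJ)/def2-SVP in the gas phase wherever nothing else is named, with each barrier counted from the minimum at the reactant end of the path. For the bonds, bond orders are Wiberg bond orders in the IAO basis.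

The place to look on the way up is the pair of bonds at the two ends of the six-atom ring, the contact between the two methylene carbons and the link from oxygen to the stereocentre: 26% into the stretch of the path in which the bonds change, the electronic energy at B3LYP-D3(BJ)/def2-SVP in the gas phase stands at 18.4 kcal/mol above the minimum at the reactant end of the path; C2-C7 is 2.42 Å long (bond order 0.18), O6-C1 is 1.60 Å long (0.74). The top of the profile is a barrier of 22.0 kcal/mol in electronic energy above the minimum at the reactant end of the path at B3LYP-D3(BJ)/def2-SVP in the gas phase. A single-point evaluation on the same geometry yields a barrier of 27.5 kcal/mol in electronic energy above the minimum at the reactant end of the path at ωB97M-V/def2-TZVP//B3LYP-D3(BJ)/def2-SVP in the gas phase. As to the height, the blind forecast of 22.0 kcal/mol for the barrier in electronic energy above the minimum at the reactant end of the path at B3LYP-D3(BJ)/def2-SVP in the gas phase is exactly the calculated value and counts as a hit.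

Where on the path does this maximum sit? The blind forecast that the transition state would be central holds: judged by how far the bond changes have come, the transition state is central.

The remaining questions concern the two bonds at the ends of the ring and the form of the profile. On the sequence of the two bonds, the forecast that O6-C1 would change before C2-C7 along the path stays open: the calculation does not settle it. The forecast that the path would run in one stage holds: the path has a single stage.

What is left is to inspect the same pair near the product end of the path, where the amide carbonyl and the new alkene are drawn: 97% into the stretch of the path in which the bonds change, the electronic energy at B3LYP-D3(BJ)/def2-SVP in the gas phase stands at 14.6 kcal/mol below the minimum at the reactant end of the path; C2-C7 is 1.68 Å long (bond order 0.92), O6-C1 is 2.31 Å long (0.05).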